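`C=C[N:7]=[N+:6]=[N-:8].C[C:1]#[C:3]c1ccoc1`

Start from the drawings. The azide `C=C[N:7]=[N+:6]=[N-:8]` carries a vinyl group on N7, and its alkyne partner has a methyl group on C1 and the varied group on C3. For the 3-furyl member the reaction is `C=C[N:7]=[N+:6]=[N-:8].C[C:1]#[C:3]c1ccoc1>>C=C[n:7]1[n:6][n:8][c:3](-c2ccoc2)[c:1]1C`, and for the difluoromethyl member it is `C=C[N:7]=[N+:6]=[N-:8].C[C:1]#[C:3]C(F)F>>C=C[n:7]1[n:6][n:8][c:3](C(F)F)[c:1]1C`. Two bonds form, N7-C1 and N8-C3, and they close a ring of five atoms with N6 in it. The one change between the members is the group on C3, an atom that gains a bond.

The forecaster reasoned that the difluoromethyl group would pull electron density out of the triple bond and make C3 electrophilic, which would suit attack by N8, though it was probably mistaken about C3, since such a group usually makes the far carbon, C1, the electrophilic end. It reasoned that this saturated group would give up no conjugation when C3 bends. The forecaster expected the 3-furyl ring to be a net donor toward the alkyne, which, on the same premise about polarity, would leave C3 less electrophilic. It reasoned that bending C3 would also disturb the conjugation between ring and alkyne. The forecaster reasoned that both groups should modulate this cycloaddition and not dominate it, which would keep the gap between the two barriers in bounds. It expected the difluoromethyl alkyne to have the lower barrier.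

Unless the sentence names something else, read every energy as electronic energy at ωB97M-V/def2-TZVP on geometries from B3LYP-D3(BJ)/def2-SVP in the gas phase and every barrier as measured from the complex of the two partners. Direction comes first: the blind forecast that the difluoromethyl member would have the lower barrier holds: the barrier in electronic energy above the complex of the two partners at ωB97M-V/def2-TZVP//B3LYP-D3(BJ)/def2-SVP in the gas phase for the 3-furyl member, 25.8 kcal/mol, is higher than that for the difluoromethyl member, 23.4 kcal/mol. The blind forecast of 2.0 kcal/mol for the gap by which the difluoromethyl member would lie below the other, both barriers taken in electronic energy above the complex of the two partners at ωB97M-V/def2-TZVP//B3LYP-D3(BJ)/def2-SVP in the gas phase, came out 0.4 kcal/mol too small, which counts as a hit. With the swap on C3, the barrier in electronic energy above the complex of the two partners at ωB97M-V/def2-TZVP//B3LYP-D3(BJ)/def2-SVP in the gas phase of the difluoromethyl member lies 2.4 kcal/mol below that of the 3-furyl member.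

Now the transition states, beginning with N8-C3, the bond that ends on the carbon carrying the changed group. N7-C1 at the transition state of the 3-furyl member, 2.24 Å, is longer than N8-C3, 2.17 Å. N8-C3 at the transition state of the difluoromethyl member, 2.14 Å, is shorter than N7-C1, 2.25 Å.

Bond orders are Wiberg bond orders in the IAO basis, at B3LYP-D3(BJ)/def2-SVP. Bond by bond, at the transition state of the 3-furyl member, N8-C3 and N7-C1 are about equally far along. In the other structure, at the transition state of the difluoromethyl member, N8-C3 and N7-C1 are about equally far along. Along the path, the transition state is early in both members. The two members are about the same in the N7-C1 distance, the mean share of their change in bond order that the two forming bonds have made and the synchronicity, all at the transition state.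

Then the end of the step: the reaction energy in electronic energy between the minima at the two ends of the path at ωB97M-V/def2-TZVP//B3LYP-D3(BJ)/def2-SVP in the gas phase for the difluoromethyl member, -71.0 kcal/mol, is lower than that for the 3-furyl member, -65.8 kcal/mol.

Last, the geometry's own level. The 3-furyl member comes to a 21.1 kcal/mol barrier in electronic energy above the complex of the two partners at B3LYP-D3(BJ)/def2-SVP in the gas phase for the 3-furyl member. The difluoromethyl member has an 18.6 kcal/mol barrier in electronic energy above the complex of the two partners at B3LYP-D3(BJ)/def2-SVP in the gas phase for the difluoromethyl member.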